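In `C1COC([C:3]#[N+:4][N-:5][CH:1]=[CH2:9])O1>>C1COC([C:3]2=[N:4][N:5]=[CH:1][CH2:9]2)O1` the one bond to be made is C3-C9, and no bond has to be broken. The step drawn here, read from left to right, is a 1,5-electrocyclisation of an N-vinyl nitrile imine. The reactant is an open chain of five heavy atoms, C3, N4, N5, C1 and C9, attached to a saturated ring. C3 stands at one end of this chain and carries no hydrogen. It is bonded to N4 by a triple bond and, by a single bond, to the ring carbon between the two oxygen atoms of a dioxolane, a five-membered ring of two oxygen and three carbon atoms. That ring carbon bears one hydrogen, and the other two ring carbons are methylene groups. N4 bears a formal positive charge and N5 a formal negative charge, so the molecule is neutral overall. N5 carries the vinyl group: C1 bears one hydrogen and is bonded by a double bond to C9, the methylene carbon at the other end of the chain. The two chain ends are therefore C3 and C9. C3-C9 forms between them and closes a ring. N5-C1 rises to a double bond, and C1-C9 drops to a single bond. C3-N4 is drawn as a triple bond in the reactant and as a double bond in the product, while N5-N4 is drawn as a single bond in both. The dioxolane ring is drawn alike on both sides, and every hydrogen stays on its carbon. The product carries no formal charges: its new five-membered ring holds two carbon-nitrogen double bonds, with C9 now a saturated ring carbon between C3 and C1, and with the dioxolane ring on C3. B3LYP-D3(BJ)/def2-SVP for energies, geometries and harmonic frequencies alike, an ideal gas at 298.15 K and 1 atm; in this class one molecule passes through the saddle point, and barriers count from the reactant at its lowest located minimum. A Gibbs free energy of activation adds to the electronic barrier the changes in zero-point energy, thermal enthalpy and, times minus the temperature, entropy. The barrier goes from 17.0 kcal/mol in electronic energy to 17.4 kcal/mol in free energy: by +0.4 kcal/mol. One molecule keeps its translation and nearly all its rotation: the entropy term alone comes to +1.8 kcal/mol. Over 99 counted reactions of the class: a median of +0.7 kcal/mol, -0.1 kcal/mol to +1.2 kcal/mol for four in five; here it lies inside that range. Among these reactions a correction of +0.7 kcal/mol brought the electronic barrier to the one in free energy, within a margin of 0.8 kcal/mol, in at least four cases in five. This reaction's own sum, 17.7 kcal/mol, misses the computed 17.4 kcal/mol by 0.3 kcal/mol: inside the margin.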